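`C[C:9](=O)[OH:8].C/[N:1]=[CH:7]/N`

Notes to self. The ring of reacting atoms at the saddle point has four atoms, N1, C7, C9 and O8, in this step: `C[C:9](=O)[OH:8].C/[N:1]=[CH:7]/N>>C[N:1]([OH:8])[C@H:7](N)[C:9](C)=O`.

Read the structures. In the acid, C9 carries a methyl group, the carbonyl oxygen and the hydroxyl oxygen O8. In the partner, C7 carries an amino group and a hydrogen and is double-bonded to N1, which carries a methyl group. Now go round the ring: C7-C9 forms, C9-O8 breaks, N1-O8 forms, and C7-N1 drops to a single bond. In the product, N1 holds the hydroxyl group with O8 and its hydrogen, while C7 holds C9 with that carbon's methyl group and carbonyl oxygen.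

The saddle point and the minima on both sides were optimised at B3LYP-D3(BJ)/def2-SVP. Every other level here is a single point on those geometries.

Two things are open. How high is the saddle point above the two starting molecules? And how far does that number differ from level to level?

Start with the level of the geometries. Unless something else is named, an energy here is an electronic energy at B3LYP-D3(BJ)/def2-SVP in the gas phase, and a barrier is counted from the separated molecules. For this step the calculation gives a barrier in electronic energy above the separated molecules at B3LYP-D3(BJ)/def2-SVP in the gas phase that comes to 86.3 kcal/mol.

Now the single points, one level at a time. The next one yields a barrier in electronic energy above the separated molecules at M06-2X/def2-TZVP//B3LYP-D3(BJ)/def2-SVP in the gas phase that comes to 97.0 kcal/mol. Which way is the shift, and how big is it? Going from B3LYP-D3(BJ)/def2-SVP to M06-2X/def2-TZVP//B3LYP-D3(BJ)/def2-SVP, in electronic energy in the gas phase, raises the barrier, counted from the separated molecules, by 10.8 kcal/mol.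

The remaining single point on the same geometries yields a barrier in electronic energy above the separated molecules at ωB97M-V/def2-TZVP//B3LYP-D3(BJ)/def2-SVP in the gas phase that comes to 92.7 kcal/mol. Same question for this one. Going from B3LYP-D3(BJ)/def2-SVP to ωB97M-V/def2-TZVP//B3LYP-D3(BJ)/def2-SVP, in electronic energy in the gas phase, raises the barrier, counted from the separated molecules, by 6.4 kcal/mol.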